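`Cl[C:4]1=[CH:9]CC[CH:2]=[CH:1]1.O=[N+]([O-])[C:5]#[C:7]C(F)(F)F>>O=[N+]([O-])[C:5]1=[C:7](C(F)(F)F)[C@H:2]2CC[C@@H:9]1[C:4](Cl)=[CH:1]2`

`C[C:4]1=[CH:9]CC[CH:2]=[CH:1]1.O=[N+]([O-])[C:5]#[C:7]C(F)(F)F>>C[C:4]1=[CH:1][C@@H:2]2CC[C@H:9]1[C:5]([N+](=O)[O-])=[C:7]2C(F)(F)F`

Read from left to right, both reactions drawn here are of one class: each is a Diels-Alder reaction with an alkyne as the dienophile.

Swap one group and you go from one drawing to the other: the chloro member has a chlorine on C4 of the ring, and the methyl member has a methyl group on that same carbon. Everything else in the starting materials is shared. The ring partner is a cyclohexadiene with six ring carbons: C4 is double-bonded to C9, C1 is double-bonded to C2, and two methylene carbons complete the ring between C9 and C2. The diene unit runs C9, C4, C1, C2, with C9 and C2 at its ends. The other partner, the same in both members, is an alkyne: C5 carries a nitro group, C7 carries a trifluoromethyl group, and C5-C7 is the triple bond.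

Two bonds form, C9-C5 and C2-C7, and none breaks. A new six-membered ring closes through C9, C4, C1, C2, C7 and C5. Within that ring, C9-C4 and C1-C2 become single bonds, while C4-C1 and C5-C7 become double bonds.

The changed group sits on C4, an inner carbon of the diene that gains no new bond; C4 is next to C9, which gains one. Each product is a bicyclic compound with C2 and C9 as bridgeheads, linked by three two-carbon bridges: the two methylene carbons; C1 and C4, with the chlorine or methyl group on C4; and C5 and C7, with the nitro and trifluoromethyl groups.

One set of geometries, from B3LYP-D3(BJ)/def2-SVP, serves both levels; a gap is called only where it is larger than 1.0 kcal/mol; the zero of both barriers is the separated molecules; electronic energy and the gas phase apply to every barrier here. At M06-2X/def2-TZVP the barrier is 7.6 kcal/mol for the chloro member and 5.5 kcal/mol for the methyl member, a gap of 2.1 kcal/mol with the methyl member as the lower. The chloro member's barrier stands at 7.7 kcal/mol and the methyl member's at 5.8 kcal/mol at ωB97M-V/def2-TZVP; the gap is 1.9 kcal/mol, and the lower barrier is the methyl member's. The chloro member's barrier moves by +0.1 kcal/mol from M06-2X/def2-TZVP to ωB97M-V/def2-TZVP, the methyl member's by +0.3 kcal/mol; the gap, the methyl member's barrier less the chloro member's, goes from -2.1 kcal/mol to -1.9 kcal/mol: a move of 0.2 kcal/mol. Over 110 counted pairs, made of 154 reactions of this class, the same change of level moves a barrier by 0.3 kcal/mol in the median and a pair's gap by 0.2 kcal/mol, sizes without sign; eight of ten gaps move by 0.3 kcal/mol or less; taken over the 68 pairs whose gap is called at M06-2X/def2-TZVP: the same order at ωB97M-V/def2-TZVP in 65, the other order in none, too close to call in 3; this pair is among those counted. Should a further pair of this class come up, the gap at ωB97M-V/def2-TZVP is usually found within 0.3 kcal/mol of the gap at M06-2X/def2-TZVP; the barriers themselves move somewhat further: 0.3 kcal/mol in the median against 0.2 kcal/mol, less than twice as far; none of these numbers says how accurate either level is. For this pair the gap's move is 0.2 kcal/mol: within the 0.3 kcal/mol that covers eight cases of ten; the order of the two holds, with the methyl member the lower at M06-2X/def2-TZVP as at ωB97M-V/def2-TZVP.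

How often such an estimate holds was counted on some computed cases of the class; for further cases it may hold less often.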